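`c1cncc(C/[C:4](=[O+:2]/[O-:3])[CH2:5]c2cccnc2)c1`

H5-O3 has to be made and H5-C5 has to be broken in this step: `c1cncc(C/[C:4](=[O+:2]/[O-:3])[CH2:5]c2cccnc2)c1>>c1cncc(C/[C:4]([O:2][OH:3])=[CH:5]\c2cccnc2)c1`.

As drawn, from left to right, this step is a 1,4-shift of a hydrogen from the syn alkyl group of a carbonyl oxide to its end oxygen.

What stands on the left? The molecule `[O-:3][O+:2]=[C:4](Cc1cccnc1)[CH2:5]c1cccnc1` is a carbonyl oxide. Its carbonyl carbon is C4, drawn with a double bond to O2, and O2 is singly bound to the end oxygen O3. O2 bears the formal positive charge and O3 the formal negative charge. As drawn, O3 lies on the same side of the C4-O2 double bond as C5.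

What else is bound to C4? Two methylene carbons complete its substitution, and C5 is one of them. C5 bears H5, one further hydrogen and a pyridine ring. The second methylene carbon bears a pyridine ring as well. Each ring is attached through a carbon separated from the ring nitrogen by one ring carbon, which makes the two arms alike as drawn.

What stands on the right? The molecule `[OH:3][O:2]/[C:4](=[CH:5]/c1cccnc1)Cc1cccnc1` is a vinyl hydroperoxide with no formal charges. O3 now ends in H5, and O2 links O3 to C4.

What happens to the bonds around C4? C5-C4 rises to a double bond, and C4-O2 drops to a single bond. C5 is now an alkene carbon with one hydrogen and its pyridine ring. As drawn, that ring and O2 lie on opposite sides of the C5-C4 double bond.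

The comparison is of electronic energies in the gas phase; by reaction energy is meant the difference between the reactant and the product, each at its lowest located minimum; the geometries come from B3LYP-D3(BJ)/def2-SVP and stay the same at both levels. The reaction energy of this step is -20.9 kcal/mol at M06-2X/def2-TZVP, -19.4 kcal/mol at ωB97M-V/def2-TZVP, a shift of +1.5 kcal/mol. Within the class, over 62 counted steps, the median shift is +1.7 kcal/mol and eight of ten fall between +1.3 kcal/mol and +2.2 kcal/mol; this step, one of those counted, lies inside that span. As to a further step of the class, add 1.7 kcal/mol to its reaction energy at M06-2X/def2-TZVP to estimate the one at ωB97M-V/def2-TZVP, give or take 0.5 kcal/mol, that span's farthest reach from its median; the margin is on the shift between the two levels alone, not on how accurate either level is. On this step: -20.9 kcal/mol plus 1.7 kcal/mol gives -19.2 kcal/mol, against -19.4 kcal/mol at ωB97M-V/def2-TZVP, 0.2 kcal/mol away, inside the margin.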